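Read from left to right, `COC(=O)[N-:4][N+:6](C)=[CH2:2].CO/[CH:8]=[CH:5]/C>>COC(=O)[N:4]1[N:6](C)[CH2:2][C@@H:8](OC)[C@@H:5]1C` places a methoxycarbonyl group on the negatively charged N4 and a methyl group on the positively charged N6, and C2 is a bare methylene end. On the alkene `C/[CH:5]=[CH:8]/OC`, C8 bears a methoxy group and C5 bears a methyl group. As drawn, from left to right, this step is a 1,3-dipolar cycloaddition of an azomethine imine to an alkene. Two bonds form, C2-C8 and N4-C5. As drawn, C2-N6 drops to a single bond, and C8-C5 drops to a single bond in the same step. The product `COC(=O)N1[C@@H](C)[C@H](OC)CN1C` holds a five-membered ring with its two nitrogens adjacent.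

The forecaster reasoned that the methoxycarbonyl group should spread the negative charge of the dipole. That should make the dipole less reactive and the step less downhill. The forecaster argued that the methoxy group should raise the occupied frontier orbital of the alkene. This should bring the barrier below that of an unactivated alkene. The forecaster judged the partners well matched but the cycloaddition not strongly polarized, and it based its barrier on that picture. For the overall energy, the forecaster reasoned that pi bonds would be traded for new single bonds. Lost stabilisation of the dipole and the closing of the ring should offset part of that gain. The forecaster expected a clearly downhill step.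

The first question is how high the barrier stands. For what follows, unless something else is named, an energy here is an electronic energy at ωB97M-V/def2-TZVP on geometries from B3LYP-D3(BJ)/def2-SVP in the gas phase and a barrier is counted from the separated molecules. The calculation assigns the endo transition state a barrier of 14.5 kcal/mol at ωB97M-V/def2-TZVP//B3LYP-D3(BJ)/def2-SVP in the gas phase, in electronic energy, above the separated molecules. Endo and exo go by the alkene's methyl group here, and not by its ether group. The blind forecast of 15.0 kcal/mol for the barrier in electronic energy above the separated molecules at ωB97M-V/def2-TZVP//B3LYP-D3(BJ)/def2-SVP in the gas phase came out 0.5 kcal/mol too high, which counts as a hit.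

That figure is one of several for the same saddle point. Across the methods compared, the barrier in electronic energy above the separated molecules in the gas phase, always with the saddle point and the minima on both sides as optimised at B3LYP-D3(BJ)/def2-SVP, comes to 9.0 kcal/mol at B3LYP-D3(BJ)/def2-SVP, 19.6 kcal/mol at B3LYP/6-31G(d), 14.2 kcal/mol at B3LYP-D3(BJ)/def2-TZVP, 13.0 kcal/mol at M06-2X/6-311+G(d,p) and 14.5 kcal/mol at ωB97M-V/def2-TZVP. Each method can be set against the level of the geometries. In one such comparison, in electronic energy in the gas phase, the change from B3LYP-D3(BJ)/def2-SVP to B3LYP/6-31G(d)//B3LYP-D3(BJ)/def2-SVP raises the barrier, counted from the separated molecules, by 10.6 kcal/mol. A second comparison starts from the same reference: in electronic energy in the gas phase, the change from B3LYP-D3(BJ)/def2-SVP to B3LYP-D3(BJ)/def2-TZVP//B3LYP-D3(BJ)/def2-SVP raises the barrier, counted from the separated molecules, by 5.2 kcal/mol. The third is of the same kind, and in electronic energy in the gas phase, the change from B3LYP-D3(BJ)/def2-SVP to M06-2X/6-311+G(d,p)//B3LYP-D3(BJ)/def2-SVP raises the barrier, counted from the separated molecules, by 4.0 kcal/mol.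

Continuum treatments of the surroundings come last. For one solvent, at B3LYP-D3(BJ)/def2-SVP, in electronic energy, a conductor-like polarizable continuum model of acetonitrile in place of the gas phase raises the barrier, counted from the separated molecules, by 2.7 kcal/mol, and at B3LYP-D3(BJ)/def2-SVP, in electronic energy, the SMD (solvation model based on density) continuum model of acetonitrile in place of the gas phase raises the barrier, counted from the separated molecules, by 2.2 kcal/mol. For the other, at B3LYP-D3(BJ)/def2-SVP, in electronic energy, a conductor-like polarizable continuum model of toluene in place of the gas phase raises the barrier, counted from the separated molecules, by 1.5 kcal/mol, and at B3LYP-D3(BJ)/def2-SVP, in electronic energy, the SMD (solvation model based on density) continuum model of toluene in place of the gas phase raises the barrier, counted from the separated molecules, by 1.2 kcal/mol.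

The path leads on to the product. The step has a -37.4 kcal/mol reaction energy at ωB97M-V/def2-TZVP//B3LYP-D3(BJ)/def2-SVP in the gas phase, in electronic energy, between the minima at the two ends of the path. It also has a -32.6 kcal/mol reaction energy at B3LYP-D3(BJ)/def2-SVP in the gas phase, in electronic energy, between the minima at the two ends of the path. The calculation further yields a -45.4 kcal/mol reaction energy at ωB97M-V/def2-TZVP//B3LYP-D3(BJ)/def2-SVP in the gas phase, in electronic energy, between the separate, relaxed molecules of the two sides. The blind forecast of -34.0 kcal/mol for the reaction energy in electronic energy between the separate, relaxed molecules of the two sides at ωB97M-V/def2-TZVP//B3LYP-D3(BJ)/def2-SVP in the gas phase came out 11.4 kcal/mol too high.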